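What changes in this step, and what sits at the atoms where it changes?

Begin with the groups at the reacting atoms in the drawing, `C/[N+:5]([CH2-:3])=[CH:7]\[C:4](C)=O.N#CC[CH:9]=[CH2:6]>>C[N:5]1[CH2:3][CH2:6][C@H:9](CC#N)[C@@H:7]1[C:4](C)=O`. As drawn, from left to right, this step is a 1,3-dipolar cycloaddition of an azomethine ylide to an alkene. On the left stands the azomethine ylide. Its nitrogen N5 carries a methyl group and a formal positive charge. N5 is bonded to C3, a methylene end with a formal negative charge, and doubly bonded to C7. C7 has one hydrogen and bears an acetyl group, attached through its carbonyl carbon C4. Beside the ylide stands the alkene, with its double bond C9-C6. C6 is a methylene end, and C9 has one hydrogen and the cyanomethyl group. On the right stands a single molecule, a saturated five-membered ring with one nitrogen atom. Two new bonds appear on that side: C7-C9 forms between the carbon with the acetyl group and the carbon with the cyanomethyl group, and C3-C6 forms between the two methylene ends. C9-C6 drops to a single bond, and the double bond between N5 and C7 is drawn single on the right. N5 and C3 carry no formal charge there. C7 and C9 are neighbouring stereocentres of the ring.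

By reaction energy is meant the difference between the separate, relaxed molecules of the two sides; the two levels differ in how the energy is computed, not in the structures: the geometries are those of B3LYP-D3(BJ)/def2-SVP; the energies are electronic, in the gas phase. The reaction energy of this step is -56.3 kcal/mol at M06-2X/def2-TZVP, -61.1 kcal/mol at ωB97M-V/def2-TZVP; that is a shift of -4.8 kcal/mol. For this class (449 counted steps), the shift has its median at -4.5 kcal/mol; -5.3 kcal/mol to -3.6 kcal/mol holds eight of ten; this step, one of those counted, lies inside that span. For a further step in this class, its reaction energy at M06-2X/def2-TZVP less 4.5 kcal/mol stands for the one at ωB97M-V/def2-TZVP, with a margin of 0.9 kcal/mol (how far that span reaches from its median); it is the shift's spread that the margin measures: how near either level comes to the true value is another matter. On this step: -56.3 kcal/mol less 4.5 kcal/mol gives -60.8 kcal/mol; the value computed at ωB97M-V/def2-TZVP is -61.1 kcal/mol; the two values lie 0.3 kcal/mol apart, inside the margin.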